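The bonds at issue in `C[N-:7][N+:2](=[CH2:8])/[CH:1]=N/N>>C[N:7](/[CH:1]=N/N)[N:2]=[CH2:8]` are N7-C1, which has to be made, and C1-N2, which has to be broken. Sorted by what happens to the bonds, this step stands with steps that start from one molecule, from two public data sets, recomputed at one level, in which likewise a carbon-nitrogen bond forms and a carbon-nitrogen bond breaks. For the class it counts which bonds change and which of them share an atom, nothing else in the molecule; no member has more than 9 non-hydrogen atoms.

What is the starting molecule? It is a single neutral molecule whose two formal charges stand on neighbouring nitrogen atoms, joined by a single bond. N7 bears a methyl group and the negative charge, and N2 is its only other neighbour. N2 bears the positive charge and has three neighbours: N7, C1 by a single bond, and the methylene carbon C8 by a double bond.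

What does C1 carry beyond its bond to N2? It bears one hydrogen and a double bond to an unlabelled nitrogen atom, and that nitrogen carries an amino group. The drawing holds no ring.

What is new in the product? C1 now stands on N7, through the new bond N7-C1. N7 is a neutral nitrogen with three neighbours: its methyl group, C1 and N2. N2 is neutral as well, with two neighbours, N7 and C8.

Measured from the minimum at the reactant end of the path, the two barriers share one level, B3LYP-D3(BJ)/def2-SVP in the gas phase, which also gave geometries and harmonic frequencies; in this class one molecule passes through the saddle point. Zero-point energy is what a molecule's vibrations keep at absolute zero; a barrier takes in its change from starting point to saddle point. -2.1 kcal/mol: that is the correction of this step, whose barrier is 53.2 kcal/mol in electronic energy and 51.1 kcal/mol with zero-point energy. Counted over 49 of the class's steps, the correction has a median of -2.2 kcal/mol; the middle four fifths reach from -3.1 kcal/mol to -1.4 kcal/mol; the step told here lies inside that range. A margin of 0.9 kcal/mol around the electronic barrier less 2.2 kcal/mol took in at least four in five of these steps: keep it for a further step. Here: 53.2 kcal/mol less 2.2 kcal/mol leaves 51.0 kcal/mol, against 51.1 kcal/mol computed: 0.1 kcal/mol apart, inside the margin.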